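Notes to self: one ring closure, four members, same labels throughout. Drawn for the trifluoromethoxy member: `C/[N+:8]([CH2-:6])=[CH:4]/C.C[C:5](C)=[CH:7]OC(F)(F)F>>C[N:8]1[CH2:6][C@@H:7](OC(F)(F)F)[C:5](C)(C)[C@H:4]1C`. Two bonds have to be made, C4-C5 and C6-C7. No bond is lost outright as drawn: C4-N8 drops to a single bond, and C5-C7 drops to a single bond. Walking round the new ring gives N8, C6, C7, C5, C4 and back to N8, five atoms.

One molecule is the same in all four, `[CH2-:6]/[N+:8](C)=[CH:4]\C`. N8 carries a methyl group and the formal plus charge, C6 is a methylene end with the formal minus charge, and C4 bears one hydrogen and a methyl group and is double-bonded to N8. The other molecule is an alkene, here `C[C:5](C)=[CH:7]OC(F)(F)F`. C5 holds two methyl groups, and C7 holds one hydrogen and the group that changes. The pairing as drawn is C4 with C5 and C6 with C7: the methylene end meets the carbon with the group, and the carbon with two methyl groups meets the carbon with the single methyl group. The ring product for this member is `C[C@H:4]1[N:8](C)[CH2:6][C@@H:7](OC(F)(F)F)[C:5]1(C)C`. There N8 and C6 have lost their formal charges, C5 still holds both methyl groups, and C7 still holds the group.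

The other three alkenes are the nitro one, `C[C:5](C)=[CH:7][N+](=O)[O-]`, the cyanomethyl one, `C[C:5](C)=[CH:7]CC#N`, and the difluoromethyl one, `C[C:5](C)=[CH:7]C(F)F`. Whatever varies sits directly on C7, an atom of one new bond. C5, its neighbour, belongs to the other new bond and carries the same two methyl groups every time.

Two ways to sort the groups from the drawings. By the atom that joins the group to C7: oxygen in trifluoromethoxy, nitrogen in nitro, carbon in cyanomethyl and difluoromethyl. By what stands on that atom: trifluoromethoxy has three fluorines on a carbon one oxygen away from C7, and difluoromethyl has two fluorines on the carbon bonded to C7. Cyanomethyl puts a methylene between C7 and the cyano group. Nitro alone has formal charges inside the group, plus on nitrogen and minus on one oxygen.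

Open questions. How high is each barrier? Which other quantity changes from member to member along with it: the reaction energy, a distance at the saddle point, a charge?

Energies come in here. What follows is electronic energy at ωB97M-V/def2-TZVP on geometries from B3LYP-D3(BJ)/def2-SVP in the gas phase, with each barrier counted from the separated molecules, wherever nothing else is named. The members are compared by their exo transition states, and the endo ones are left out. The calculation sets the four alkenes side by side, in rising order of the barrier in electronic energy above the separated molecules at ωB97M-V/def2-TZVP//B3LYP-D3(BJ)/def2-SVP in the gas phase: the nitro member, -2.3 kcal/mol; the difluoromethyl member, 1.5 kcal/mol; the cyanomethyl member, 4.4 kcal/mol, and the trifluoromethoxy member, 4.8 kcal/mol, about the same. That spread is a range of 7.1 kcal/mol between the lowest and the highest value of the barrier in electronic energy above the separated molecules at ωB97M-V/def2-TZVP//B3LYP-D3(BJ)/def2-SVP in the gas phase in the series. Beside it stands a range of 8.4 kcal/mol between the lowest and the highest value of the barrier in electronic energy above the separated molecules at B3LYP-D3(BJ)/def2-SVP in the gas phase in the series.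

Now the reaction energies. All four members close the same ring through the same two new bonds. From starting molecules to ring product, the computed values run in rising order of the reaction energy in electronic energy between the separate, relaxed molecules of the two sides at ωB97M-V/def2-TZVP//B3LYP-D3(BJ)/def2-SVP in the gas phase: the difluoromethyl member, -72.7 kcal/mol, and the nitro member, -72.1 kcal/mol, about the same; the cyanomethyl member, -70.8 kcal/mol, and the trifluoromethoxy member, -70.7 kcal/mol, about the same. Does the reaction energy go along with the barrier here? Among the four members, in every pair that differs in both, the lower barrier in electronic energy above the separated molecules at ωB97M-V/def2-TZVP//B3LYP-D3(BJ)/def2-SVP in the gas phase goes with the lower reaction energy between the separate, relaxed molecules of the two sides; in one further pair the barrier differs though the reaction energy does not.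

Next, the distances at the saddle point. C7 bears the group that changes, and C6-C7 ends on that atom. In rising order of the length of C6-C7 at the transition state: the trifluoromethoxy member, 2.43 Å; the cyanomethyl member, 2.47 Å, and the difluoromethyl member, 2.48 Å, about the same; the nitro member, 2.65 Å. Each member also has its second distance, C4-C5, to set next to the one on C7. C6-C7 at the transition state of the nitro member, 2.65 Å, is longer than C4-C5, 2.42 Å. C4-C5 at the transition state of the trifluoromethoxy member, 2.44 Å, and C6-C7, 2.43 Å, are about the same. C4-C5 at the transition state of the cyanomethyl member, 2.47 Å, and C6-C7, 2.47 Å, are about the same, and C4-C5 at the transition state of the difluoromethyl member, 2.48 Å, and C6-C7, 2.48 Å, are about the same. Does the C6-C7 distance at the transition state go along with the barrier? Among the four members, in every pair that differs in both, the lower barrier in electronic energy above the separated molecules at ωB97M-V/def2-TZVP//B3LYP-D3(BJ)/def2-SVP in the gas phase goes with the longer C6-C7 distance at the transition state; in one further pair the barrier differs though that distance does not.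

Bond orders are Wiberg bond orders in the IAO basis and charges are IAO charges, at B3LYP-D3(BJ)/def2-SVP. Where on the path does the saddle point stand? The transition state is early in all four members. How far has each new bond come there? Start with the bond on C7: in rising order of the share of its change in bond order that C6-C7 has made at the transition state: the nitro member, 13%; the difluoromethyl member, 24%, and the cyanomethyl member, 27%, and the trifluoromethoxy member, 27%, about the same. The other new bond gets the same question. C4-C5 has covered 27% of the way to its product bond order at the transition state of the trifluoromethoxy member, and at the transition state of the trifluoromethoxy member, C4-C5 and C6-C7 are about equally far along. C4-C5 has covered 26% of the way to its product bond order at the transition state of the cyanomethyl member; at the transition state of the cyanomethyl member, C6-C7 and C4-C5 are about equally far along. For the fluorinated carbon group, C4-C5 has covered 25% of the way to its product bond order at the transition state of the difluoromethyl member, and C4-C5 and C6-C7 are about equally far along at the transition state of the difluoromethyl member. That leaves the nitro alkene: C4-C5 has covered 23% of the way to its product bond order at the transition state of the nitro member.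

Then the two alkene carbons. C5 carries the same substituents in all four, and C7 carries the group that changes. In rising order of the charge on C5 at the transition state: the trifluoromethoxy member, -0.02 e, and the cyanomethyl member, -0.01 e, and the difluoromethyl member, 0.00 e, about the same; the nitro member, 0.04 e. On the carbon with the group, in rising order of the charge on C7 at the transition state: the difluoromethyl member, -0.24 e; the cyanomethyl member, -0.19 e, and the nitro member, -0.17 e, about the same; the trifluoromethoxy member, -0.03 e. Does the charge on C7 at the transition state go along with the barrier? Among the four members, in three of the four pairs that differ in both, the lower barrier in electronic energy above the separated molecules at ωB97M-V/def2-TZVP//B3LYP-D3(BJ)/def2-SVP in the gas phase goes with the more negative charge on C7 at the transition state, in the other one with the less negative; in one further pair the barrier differs though that charge does not.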